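Exam question: which bonds change in the step `CC(C)(C)c1c([c:7]cc(C(C)(C)C)c1)N(C[CH:2]=[CH2:5])C(=O)c1ccc(cc1)CN1CCCCC1>>CC(C)(c1cc(c2N(C[C@@H:2]([CH2:5])[c:7]2c1)C(c1ccc(cc1)CN1CCCCC1)=O)C(C)(C)C)C`, what does its transition state look like, and how high is its barrier?

C2-C7 forms. It is the only bond drawn as new, and no bond is drawn as breaking. C5-C2, the double bond of the allyl group, turns into a single bond. C7 is the ring carbon that carries the unpaired electron in the reactant, and in the product that electron sits on C5, a methylene end outside the new ring. The change drawn is an attack of an aryl radical on an allyl group that makes a five-membered ring.

Which groups stand near the reacting atoms? C7 lies next to the ring carbon that bears the nitrogen, and the other neighbour of that carbon holds a tert-butyl group. C2 is joined through a methylene group to the same nitrogen, which is also part of an amide. The acyl side of that amide is a benzene ring with a piperidine ring attached through a methylene group at the opposite ring position.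

How far apart are C2 and C7 in the transition structure, and how long is C5-C2 there? The computed structure has C2-C7 at 2.26 Å in the transition state and C5-C2 at 1.35 Å at the saddle point. For comparison, the two other structures show C5-C2 measuring 1.32 Å at the reactant end and C5-C2 at 1.48 Å at the product end of the path. The ring bond in the product shows C2-C7 of length 1.52 Å at the product end of the path.

The energies and coordinates were computed with OrbMol v2, which is a neural network potential. Here counting starts at the minimum at the start of the path, with gas-phase electronic energy.

How high is the step? The calculation gives a barrier of 5.2 kcal/mol. And how do its two sides compare? The step has a -30.2 kcal/mol reaction energy, between the two end minima. The path began from one starting conformer. The potential imitates ωB97M-V/def2-TZVPD.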